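The bonds to be made and broken can be read from the labels of `COC(=O)[CH-:5][S@+:6](C)[CH2:4][C:3](F)=[CH2:8]>>COC(=O)[C@H:5]([CH2:8][C:3](F)=[CH2:4])[S:6]C`. Which are they? C8-C5 forms and C4-S6 breaks. As drawn, from left to right, this step is a [2,3]-sigmatropic rearrangement of an allylic sulfonium or ammonium ylide.

Now look at the reactant, `[CH2:8]=[C:3](F)[CH2:4][S@@+:6](C)[CH-:5]C(=O)OC`. Its centre is S6, which is drawn with a formal positive charge and a defined configuration. S6 carries three carbon atoms: that of a methyl group, C5 and C4. C5 is the carbon with the formal negative charge, and it bears one hydrogen and the methyl ester group. C4 is a methylene carbon joined to C3. C3 bears a fluorine atom and a double bond to C8, a methylene end. The two formal charges therefore sit on neighbouring atoms, and the molecule as a whole is neutral.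

What does the chain of reacting atoms look like? Walk along it and you meet C5, S6, C4, C3 and C8, five atoms in all, with the negatively charged carbon at one end and the methylene end of the double bond at the other. C8-C5 is the new bond, and it joins these two ends. C4-S6 breaks, which parts C4 from the sulfur. Two further bonds change in order: C8-C3 drops to a single bond, and C3-C4 rises to a double bond.

What is new in the product, `[CH2:4]=[C:3](F)[CH2:8][C@H:5]([S:6]C)C(=O)OC`? You now have a neutral sulfide: S6 carries the methyl group and C5, with no formal charge. C5 is a stereocentre, drawn with a defined configuration, and it bears its new bond to C8. The double bond on the fluorine-bearing C3 now ends in C4.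

B3LYP-D3(BJ)/def2-SVP, gas phase, for energies, geometries and harmonic frequencies alike; in this class one molecule passes through the saddle point, and both barriers count from the reactant at its lowest located minimum. Added here is the change in zero-point energy, the energy that a molecule's vibrations keep even at absolute zero. A correction of -1.1 kcal/mol leads from 7.1 kcal/mol in electronic energy to 6.0 kcal/mol with zero-point energy. Over 31 counted reactions of the class: a median of -0.8 kcal/mol, -1.2 kcal/mol to -0.5 kcal/mol for four in five. A margin of 0.4 kcal/mol around the electronic barrier less 0.8 kcal/mol took in at least four in five of these reactions: keep it for a further reaction. 7.1 kcal/mol less 0.8 kcal/mol leaves 6.3 kcal/mol; computed: 6.0 kcal/mol; the gap, 0.3 kcal/mol, lies inside the margin. With the geometries unchanged, a better level, ωB97M-V/def2-TZVP, gives this step an electronic barrier of 15.5 kcal/mol.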